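Student: How high is the barrier for this elimination, and from where is it counted?

Tutor: Start with what is drawn: `C[C:1](=[O:2])[O:9][CH2:4][CH2:5]c1ccc(Br)cc1>>C[C:1]([OH:2])=[O:9].Brc1ccc([CH:5]=[CH2:4])cc1`. C1 carries a methyl group, the carbonyl oxygen O2 and the ester oxygen O9. O9 is bonded to the methylene carbon C4. The neighbouring carbon C5 bears H5 and a benzene ring with a bromine at the para position.

The step drawn here, read from left to right, is an ester pyrolysis (syn elimination of an acid from a carboxylic or carbonic ester).

Read the change from the drawing. H5-O2 forms, H5-C5 breaks and C4-O9 breaks. C5-C4 rises to a double bond, O9-C1 rises to a double bond, and C1-O2 drops to a single bond. O2 has to reach H5 on C5, and the reacting atoms form a ring of six atoms at the transition state.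

Before any calculation, one would look at the ring on C5. From the structures the forecaster expected that ring to conjugate with the growing double bond and, mistakenly, to steady a partly positive C5; in an ester pyrolysis it is C4, the carbon losing the oxygen, that turns partly positive. On the forecaster's reasoning, the ring should trim the barrier relative to a purely alkyl ester. The forecaster judged that the para bromine would hardly change the barrier. For the overall energy, the forecaster reasoned that trading H5-C5 and C4-O9 for H5-O2 and the pi part of a double bond would leave the products above the reactant. Conjugation of the new double bond with the ring should make that climb gentler than for a simple alkyl ester.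

Now for the height, and first the terms of the count: unless something else is named, an energy here is an electronic energy at ωB97M-V/def2-TZVP on geometries from B3LYP-D3(BJ)/def2-SVP in the gas phase, and a barrier is counted from the reactant at its lowest located minimum. On those terms the calculation arrives at a 49.2 kcal/mol barrier in electronic energy above the reactant at its lowest located minimum at ωB97M-V/def2-TZVP//B3LYP-D3(BJ)/def2-SVP in the gas phase.

On the height of the climb, the blind forecast of 42.0 kcal/mol for the barrier in electronic energy above the reactant at its lowest located minimum at ωB97M-V/def2-TZVP//B3LYP-D3(BJ)/def2-SVP in the gas phase lies 7.2 kcal/mol under the calculated value.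

Now to your second question, the zero of the count. The path has a starting point of its own, the minimum at its reactant end. Counted from there, the same saddle point stands at a 48.0 kcal/mol barrier in electronic energy above the minimum at the reactant end of the path at ωB97M-V/def2-TZVP//B3LYP-D3(BJ)/def2-SVP in the gas phase.

Next, keep the geometries and change the method. With the saddle point and the minima on both sides kept as optimised at B3LYP-D3(BJ)/def2-SVP, the barrier in electronic energy above the reactant at its lowest located minimum in the gas phase comes to 45.1 kcal/mol at B3LYP-D3(BJ)/def2-SVP, 47.0 kcal/mol at B3LYP/6-31G(d), 44.8 kcal/mol at B3LYP-D3(BJ)/def2-TZVP, 46.1 kcal/mol at PBE0-D3(BJ)/def2-SVP and 49.2 kcal/mol at ωB97M-V/def2-TZVP.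

Two of those figures can be set against the level of the geometries themselves. Set against B3LYP-D3(BJ)/def2-SVP, B3LYP/6-31G(d)//B3LYP-D3(BJ)/def2-SVP raises the barrier, counted from the reactant at its lowest located minimum, by 1.9 kcal/mol, both in electronic energy in the gas phase. Set against B3LYP-D3(BJ)/def2-SVP, B3LYP-D3(BJ)/def2-TZVP//B3LYP-D3(BJ)/def2-SVP moves the barrier, counted from the reactant at its lowest located minimum, by 0.3 kcal/mol, which counts as about the same, both in electronic energy in the gas phase.

Continuum solvent models come last, four of them.

Going from the gas phase to a conductor-like polarizable continuum model of acetonitrile at B3LYP-D3(BJ)/def2-SVP, in electronic energy, moves the barrier, counted from the reactant at its lowest located minimum, by 0.4 kcal/mol, which counts as about the same.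

Next, going from the gas phase to the SMD (solvation model based on density) continuum model of acetonitrile at B3LYP-D3(BJ)/def2-SVP, in electronic energy, moves the barrier, counted from the reactant at its lowest located minimum, by 0.1 kcal/mol, which counts as about the same.

Then, going from the gas phase to a conductor-like polarizable continuum model of toluene at B3LYP-D3(BJ)/def2-SVP, in electronic energy, moves the barrier, counted from the reactant at its lowest located minimum, by 0.2 kcal/mol, which counts as about the same.

And finally, going from the gas phase to the SMD (solvation model based on density) continuum model of toluene at B3LYP-D3(BJ)/def2-SVP, in electronic energy, moves the barrier, counted from the reactant at its lowest located minimum, by 0.1 kcal/mol, which counts as about the same.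

Where does the step lead?

The path ends at an 8.6 kcal/mol reaction energy in electronic energy between the minima at the two ends of the path at ωB97M-V/def2-TZVP//B3LYP-D3(BJ)/def2-SVP in the gas phase.

Its geometries show a 7.7 kcal/mol reaction energy in electronic energy between the minima at the two ends of the path at B3LYP-D3(BJ)/def2-SVP in the gas phase.

The separated molecules show a 16.1 kcal/mol reaction energy in electronic energy between the separate, relaxed molecules of the two sides at ωB97M-V/def2-TZVP//B3LYP-D3(BJ)/def2-SVP in the gas phase.

The blind forecast of 10.0 kcal/mol for the reaction energy in electronic energy between the separate, relaxed molecules of the two sides at ωB97M-V/def2-TZVP//B3LYP-D3(BJ)/def2-SVP in the gas phase lies 6.1 kcal/mol under the calculated value.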